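`CC(C)/[CH:6]=[S+:5]/[O-:2].C[C:3](C1CC1)=[CH2:7]>>CC(C)[C@@H:6]1[S:5][O:2][C@:3](C)(C2CC2)[CH2:7]1`

`CC(C)/[CH:6]=[S+:5]/[O-:2].C[C:3](C(F)(F)F)=[CH2:7]>>CC(C)[C@@H:6]1[S:5][O:2][C@:3](C)(C(F)(F)F)[CH2:7]1`

The two reactions drawn here belong to one class: read from left to right, each is a 1,3-dipolar cycloaddition of a sulfine (a thiocarbonyl oxide) to an alkene.

The cyclopropyl member and the trifluoromethyl member share one sulfine, `CC(C)/[CH:6]=[S+:5]/[O-:2]`, whose three-atom unit runs from C6 through S5 to O2. C6 bears an isopropyl group and one hydrogen and is drawn double-bonded to S5; S5 has a formal positive charge and O2 a formal negative charge. Each alkene has a terminal methylene carbon, C7, double-bonded to C3, and C3 bears a methyl group. Two bonds form in both members: C6-C7, joining the carbon end of the sulfine to the methylene end of the alkene, and O2-C3, joining the oxygen end to the substituted alkene carbon. C6-S5 drops to a single bond and C7-C3 drops to a single bond; none of the drawn bonds is lost. The one change is the second substituent on C3: a cyclopropyl ring in `[CH2:7]=[C:3](C)C1CC1`, a trifluoromethyl group in `[CH2:7]=[C:3](C)C(F)(F)F`. That group stands directly on C3, an atom that gains a bond. Each product, `CC(C)[C@H:6]1[CH2:7][C@@:3](C)(C2CC2)[O:2][S:5]1` and `CC(C)[C@H:6]1[CH2:7][C@@:3](C)(C(F)(F)F)[O:2][S:5]1`, is a saturated five-membered ring in the sequence C6, S5, O2, C3, C7, with S5 bonded to O2.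

The barriers are given at B3LYP-D3(BJ)/def2-SVP, in the gas phase, all of them; one set of geometries, from B3LYP-D3(BJ)/def2-SVP, serves both kinds of energy, and the harmonic frequencies come from there too; at 1.0 kcal/mol or less a gap counts as too close to call; the zero of both barriers is the separated molecules; a free energy here means 298.15 K and an ideal gas at 1 atm for every molecule; two freely moving molecules have become one body at the saddle point, which trades translation and rotation for vibration, and the free energy counts this trade where the electronic energy does not.

In electronic energy the barrier is 5.4 kcal/mol for the cyclopropyl member and 6.9 kcal/mol for the trifluoromethyl member: the two lie 1.5 kcal/mol apart, and the cyclopropyl member has the lower barrier.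

For the cyclopropyl member the barrier in free energy is 20.0 kcal/mol, for the trifluoromethyl member it is 21.5 kcal/mol, a gap of 1.5 kcal/mol with the cyclopropyl member as the lower.

The barriers move by +14.6 kcal/mol for the cyclopropyl member and by +14.6 kcal/mol for the trifluoromethyl member between electronic energy and free energy; the gap, the trifluoromethyl member's barrier less the cyclopropyl member's, stays at +1.5 kcal/mol: unchanged to the tenth.

For the 436 pairs counted in this class, which 356 reactions make up, the sizes of the moves have these medians: 14.8 kcal/mol for a barrier, 0.4 kcal/mol for a gap; for eight of ten gaps the move is 0.8 kcal/mol or less; 297 of the pairs have a gap that is called in electronic energy: in free energy the order is kept in 245 of these, turned round in none and too close to call in 52; the count takes in this pair too.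

As for a further pair of this class, the gap in electronic energy carries over to free energy as it is, within 0.8 kcal/mol in eight cases of ten; a barrier by itself moves by 14.8 kcal/mol in the median, at least twice as far as a gap (0.4 kcal/mol); the 0.8 kcal/mol comes from the spread of the gaps' moves and says nothing of the error of the harmonic treatment.

Here the gap moves by 0.0 kcal/mol, which is within the allowance of 0.8 kcal/mol; the order of the two holds, with the cyclopropyl member the lower in electronic energy as in free energy.

How often such an estimate holds was counted on some computed cases of the class; for further cases it may hold less often.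

Oxidised sulfur needs a larger basis than def2-SVP. On the same geometries the more reliable ωB97M-V/def2-TZVP gives electronic barriers of 16.3 kcal/mol for the cyclopropyl member and 18.2 kcal/mol for the trifluoromethyl member.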